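`CO[c:3]1o[cH:8][cH:1][cH:9]1.COC(=O)[CH:5]=[O:6]`

The ring in which the bonds change has six atoms at the saddle point, C3, C9, C1, C8, O6 and C5, and the reaction that brings them into it is `CO[c:3]1o[cH:8][cH:1][cH:9]1.COC(=O)[CH:5]=[O:6]>>COC(=O)[C@@H:5]1[C@@:3]2(OC)O[C@H:8]([CH:1]=[CH:9]2)[O:6]1`. As drawn, from left to right, this step is a hetero-Diels-Alder reaction of a diene with a heterodienophile. The diene is a furan: C3, next to the ring oxygen, bears a methoxy group, C8, on the other side of that oxygen, bears a hydrogen, and C9 and C1 are the two inner carbons, each with its hydrogen. The heterodienophile is the methyl ester of glyoxylic acid, whose aldehyde carbon C5 bears a hydrogen and the methoxycarbonyl group and whose aldehyde oxygen is O6. Two bonds form: C3-C5 joins the methoxy-bearing furan carbon to the aldehyde carbon, and C8-O6 joins the opposite end of the diene to the aldehyde oxygen. C3-C9 and C1-C8 each drop to a single bond, C9-C1 rises to a double bond, and C5-O6 drops to a single bond. In the product, the furan oxygen and the pair O6 and C5 bridge C3 and C8 beside the remaining double bond; C3 and C8 each bear two oxygens. The transition state of this step is endo, with the methoxycarbonyl group as reference, and s-trans. In this class two molecules meet at the saddle point; level, geometries and harmonic frequencies: B3LYP-D3(BJ)/def2-SVP; ideal gases, 298.15 K, 1 atm each; barriers count from the separated molecules. Zero-point energy, thermal enthalpy and entropy all change on the way up; the first two changes, and minus the temperature times the third, make the electronic barrier a free energy of activation. The electronic barrier of this step, 13.9 kcal/mol, becomes 29.2 kcal/mol in free energy: the correction amounts to +15.3 kcal/mol. The entropy term alone comes to +14.6 kcal/mol: at the saddle point two molecules move as one unit, and free motion has turned into vibration. Counted over 630 of the class's steps, the correction has a median of +15.1 kcal/mol; the middle four fifths reach from +14.2 kcal/mol to +15.9 kcal/mol; the step told here lies inside that range. With 15.1 kcal/mol added, the electronic barrier met the barrier in free energy within 0.9 kcal/mol in at least four of five counted steps; the same serves for a further step of the class. Here: 13.9 kcal/mol plus 15.1 kcal/mol makes 29.0 kcal/mol, against 29.2 kcal/mol computed: 0.2 kcal/mol apart, inside the margin.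

How often such an estimate holds was counted on some computed cases of the class; for further cases it may hold less often.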